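In `C[C:9](C)=[N+:1]=[N-:2]` the carbon C9 carries two methyl groups and is joined to N1, with N2 at the end of the chain; the formal charges stand on N1 and N2. In `Fc1cc(F)cc(C[C:6]#[CH:8])c1` the alkyne is terminal: C8 carries a hydrogen, and C6 carries a methylene group that links it to a phenyl ring with two fluorine atoms. The whole step reads `C[C:9](C)=[N+:1]=[N-:2].Fc1cc(F)cc(C[C:6]#[CH:8])c1>>C[C:9]1(C)[N:1]=[N:2][C:6](Cc2cc(F)cc(F)c2)=[CH:8]1`. As drawn, from left to right, this step is a 1,3-dipolar cycloaddition of a diazo compound to an alkyne. Two bonds form, C9-C8 and N2-C6, and they join the two ends of the diazo unit to the two alkyne carbons. C9 keeps both methyl groups and becomes a ring carbon of the product, while C6 keeps the methylene group. C9-N1 drops to a single bond, and the product ring contains C9, N1, N2, C6 and C8, with a double bond between the two former alkyne carbons. At the saddle point the reacting atoms form a ring of five atoms.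

The saddle point and the minima on both sides were optimised at B3LYP-D3(BJ)/def2-SVP. How high is the barrier on those structures, and what do single points at other levels give for it? What does the dispersion term contribute, and how far does each basis set shift the number? The setting, unless another is named: electronic energy, B3LYP-D3(BJ)/def2-SVP, the gas phase, with a barrier measured from the separated molecules.

The climb to the saddle point comes out as a barrier of 8.7 kcal/mol at B3LYP-D3(BJ)/def2-SVP in the gas phase, in electronic energy, above the separated molecules. The single points begin with a barrier of 16.3 kcal/mol at B3LYP/def2-SVP//B3LYP-D3(BJ)/def2-SVP in the gas phase, in electronic energy, above the separated molecules. Another basis set brings a barrier of 7.3 kcal/mol at B3LYP-D3(BJ)/6-31G(d)//B3LYP-D3(BJ)/def2-SVP in the gas phase, in electronic energy, above the separated molecules. The next single point yields a barrier of 10.7 kcal/mol at B3LYP-D3(BJ)/def2-TZVP//B3LYP-D3(BJ)/def2-SVP in the gas phase, in electronic energy, above the separated molecules. A last one, with a second functional, gives a barrier of 9.7 kcal/mol at PBE0-D3(BJ)/def2-TZVP//B3LYP-D3(BJ)/def2-SVP in the gas phase, in electronic energy, above the separated molecules.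

Now the reaction energies, in the same order of levels. The step from the two molecules to the ring starts with a reaction energy of -57.5 kcal/mol at B3LYP-D3(BJ)/def2-SVP in the gas phase, in electronic energy, between the separate, relaxed molecules of the two sides. Next stands a reaction energy of -50.3 kcal/mol at B3LYP/def2-SVP//B3LYP-D3(BJ)/def2-SVP in the gas phase, in electronic energy, between the separate, relaxed molecules of the two sides. The third entry is a reaction energy of -61.0 kcal/mol at B3LYP-D3(BJ)/6-31G(d)//B3LYP-D3(BJ)/def2-SVP in the gas phase, in electronic energy, between the separate, relaxed molecules of the two sides. The fourth is a reaction energy of -52.6 kcal/mol at B3LYP-D3(BJ)/def2-TZVP//B3LYP-D3(BJ)/def2-SVP in the gas phase, in electronic energy, between the separate, relaxed molecules of the two sides. The series closes with a reaction energy of -62.4 kcal/mol at PBE0-D3(BJ)/def2-TZVP//B3LYP-D3(BJ)/def2-SVP in the gas phase, in electronic energy, between the separate, relaxed molecules of the two sides.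

What remains are the shifts of the barrier, and the dispersion term comes first. At B3LYP-D3(BJ)/def2-SVP, in electronic energy, the D3(BJ) dispersion term lowers the barrier, counted from the separated molecules, by 7.6 kcal/mol. The basis sets are next. With B3LYP-D3(BJ)/def2-SVP as the reference, B3LYP-D3(BJ)/6-31G(d)//B3LYP-D3(BJ)/def2-SVP gives a barrier, counted from the separated molecules, that is 1.4 kcal/mol lower, in electronic energy in the gas phase. The other basis set completes the series. With B3LYP-D3(BJ)/def2-SVP as the reference, B3LYP-D3(BJ)/def2-TZVP//B3LYP-D3(BJ)/def2-SVP gives a barrier, counted from the separated molecules, that is 2.0 kcal/mol higher, in electronic energy in the gas phase.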